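The ring in which the bonds change holds six reacting atoms at the saddle point of this step: `Cl[C:8]([CH:6]=[CH2:1])=[CH2:5].C[CH:3]=[S:2]>>C[C@@H:3]1[CH2:5][C:8](Cl)=[CH:6][CH2:1][S:2]1`. The step drawn here, read from left to right, is a hetero-Diels-Alder reaction of a diene with a thiocarbonyl compound.

Which atoms close that ring, and which bonds change? Going round, the ring runs C1, C6, C8, C5, C3, S2. The drawn structures show two new bonds: C5-C3 forms and C1-S2 forms. C3-S2 drops to a single bond, C5-C8 and C6-C1 each drop to a single bond, and C8-C6 rises to a double bond. The chlorine stays on C8 and the methyl group stays on C3. The saddle point has the endo shape, with methyl as the reference group.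

Where do the structures come from? The saddle point and the minima on both sides were optimised at B3LYP-D3(BJ)/def2-SVP in gas phase. Each other level here is a single point on those structures.

How high is the barrier, and how far does that number differ from level to level? Unless something else is named, an energy here is an electronic energy at B3LYP-D3(BJ)/def2-SVP in the gas phase and a barrier is counted from the separated molecules. The geometry's own level gives a barrier of 3.8 kcal/mol above the separated molecules, in electronic energy at B3LYP-D3(BJ)/def2-SVP in the gas phase. The first single point brings a barrier of 12.7 kcal/mol above the separated molecules, in electronic energy at B3LYP/6-31G(d)//B3LYP-D3(BJ)/def2-SVP in the gas phase. The second, on the same basis set, yields a barrier of 6.6 kcal/mol above the separated molecules, in electronic energy at M06-2X/6-31G(d)//B3LYP-D3(BJ)/def2-SVP in the gas phase. A third single point comes out at a barrier of 8.9 kcal/mol above the separated molecules, in electronic energy at ωB97X-D/def2-SVP//B3LYP-D3(BJ)/def2-SVP in the gas phase. The fourth delivers a barrier of 10.2 kcal/mol above the separated molecules, in electronic energy at ωB97M-V/def2-TZVP//B3LYP-D3(BJ)/def2-SVP in the gas phase.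

What separates the two ends of the reaction? The geometry's own level places there a -42.4 kcal/mol reaction energy between the separate, relaxed molecules of the two sides, in electronic energy at B3LYP-D3(BJ)/def2-SVP in the gas phase. The first two single points give a -35.5 kcal/mol reaction energy between the separate, relaxed molecules of the two sides, in electronic energy at B3LYP/6-31G(d)//B3LYP-D3(BJ)/def2-SVP in the gas phase and a -47.8 kcal/mol reaction energy between the separate, relaxed molecules of the two sides, in electronic energy at M06-2X/6-31G(d)//B3LYP-D3(BJ)/def2-SVP in the gas phase. The other two give a -47.8 kcal/mol reaction energy between the separate, relaxed molecules of the two sides, in electronic energy at ωB97X-D/def2-SVP//B3LYP-D3(BJ)/def2-SVP in the gas phase and a -44.6 kcal/mol reaction energy between the separate, relaxed molecules of the two sides, in electronic energy at ωB97M-V/def2-TZVP//B3LYP-D3(BJ)/def2-SVP in the gas phase.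

How wide is the gap between each single point and the geometry's own level? Taking the levels in the same sequence, the first answer is this: set against B3LYP-D3(BJ)/def2-SVP, B3LYP/6-31G(d)//B3LYP-D3(BJ)/def2-SVP raises the barrier, counted from the separated molecules, by 8.9 kcal/mol; both barriers are in electronic energy in the gas phase. For the second single point, set against B3LYP-D3(BJ)/def2-SVP, M06-2X/6-31G(d)//B3LYP-D3(BJ)/def2-SVP raises the barrier, counted from the separated molecules, by 2.8 kcal/mol; both barriers are in electronic energy in the gas phase. For the third, set against B3LYP-D3(BJ)/def2-SVP, ωB97X-D/def2-SVP//B3LYP-D3(BJ)/def2-SVP raises the barrier, counted from the separated molecules, by 5.1 kcal/mol; both barriers are in electronic energy in the gas phase. For the fourth, set against B3LYP-D3(BJ)/def2-SVP, ωB97M-V/def2-TZVP//B3LYP-D3(BJ)/def2-SVP raises the barrier, counted from the separated molecules, by 6.4 kcal/mol; both barriers are in electronic energy in the gas phase.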